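`CC[S+:8]([CH2:5][CH3:7])[CH-:1]c1ccco1`

On the left, sulfur S8 holds two ethyl groups and C1, and C1 holds a furan ring: `CC[S+:8]([CH2:5][CH3:7])[CH-:1]c1ccco1>>[CH2:7]=[CH2:5].CC[S:8][CH2:1]c1ccco1`. The step drawn here, read from left to right, is an alpha',beta elimination of a free sulfonium ylide over five centres, the ylide carbon taking the beta hydrogen, giving an alkene and a sulfide.

Notes on the drawing. S8 carries the positive formal charge and C1, bonded directly to it, carries the negative one. C1 has a single hydrogen of its own, and its ring neighbour is the furan carbon bonded to the ring oxygen. One ethyl group on S8 is the labelled one: C5 is its methylene carbon, bonded to S8, and C7 is its terminal carbon, with three hydrogens as drawn, H7 among them. Two bonds break and one forms. H7-C7 breaks and H7-C1 forms, so H7 passes from the terminal carbon of the ethyl group to the negatively charged carbon. C5-S8 breaks, which detaches the two labelled ethyl carbons from sulfur. C7-C5 rises to a double bond, and that gives ethene, `C=C`. The other product is the neutral sulfide `CC[S:8][CH2:1]c1ccco1`: C1 now bears two hydrogens and no charge, and S8 bears no charge and has two carbon neighbours.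

One level throughout, B3LYP-D3(BJ)/def2-SVP, geometries and harmonic frequencies included; 298.15 K, an ideal gas at 1 atm; in this class one molecule passes through the saddle point; each barrier is taken from the reactant at its lowest located minimum. Zero-point energy, thermal enthalpy and entropy all change on the way up; the first two changes, and minus the temperature times the third, make the electronic barrier a free energy of activation. This step's barrier: 18.8 kcal/mol in electronic energy, 16.3 kcal/mol in free energy; the correction is -2.5 kcal/mol. Among 62 steps of this class the correction runs from -2.4 kcal/mol to -1.3 kcal/mol in four cases of five, with -1.9 kcal/mol as its median; the step told here lies under that range. On a further step of the class take 1.9 kcal/mol off the electronic barrier and keep a margin of 0.6 kcal/mol: that held in at least four of five counted steps. What the median correction gives here, 16.9 kcal/mol, misses the computed 16.3 kcal/mol by 0.6 kcal/mol: inside the margin; the margin is the longer of that range's two sides from the median, so a step beyond the end nearer the median can still lie inside it. This step's electronic barrier is better taken from ωB97M-V/def2-TZVP, which on the same geometries gives 27.7 kcal/mol.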